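The reactant `C=[CH:9][NH:3][C:5](C)(C)[CH:6](C)O` is a secondary amine. Its nitrogen N3 carries a vinyl group on one side and a quaternary carbon on the other. The vinyl carbon bonded to nitrogen is C9, and it holds the hydrogen H9. The quaternary carbon C5 bears two methyl groups and is joined to C6, a carbon with a methyl group, a hydroxyl group and one hydrogen of its own. The products are `C=[C-:9][NH+:3]=[C:5](C)C` and `C[CH2:6]O`. In the drawn products C9 has a formal negative charge and N3 a formal positive charge, and C6 has left with its methyl and hydroxyl groups as ethanol.

Reading the two sides against each other gives the bonds that change. C5-C6 breaks, which separates the two fragments. C9-H9 breaks and C6-H9 forms, so H9 moves from the vinyl carbon to the departing carbon. C5-N3 rises to a double bond in the nitrogen fragment. C9, N3, C5 and C6 form a chain in the reactant, and H9 travels from one end of that chain to the other.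

Several things remain open. How high is the energy where the stretch of bond changes begins, and where do the atoms stand there? Where on the path does the transition state lie? How do the carbon-carbon cleavage and the hydrogen transfer stand relative to each other at the saddle point? Do the bonds change in one stage or in several?

Two conventions are needed: unless something else is named, an energy here is an electronic energy at B3LYP-D3(BJ)/def2-SVP in the gas phase, and a barrier is counted from the minimum at the reactant end of the path, and bond orders are Wiberg bond orders in the IAO basis.

The place to look at the reactant end of the stretch is the distance between H9 and C6, beside the length of the bond that ties C6 to the quaternary carbon: at 1% of the stretch of the path in which the bonds change the electronic energy at B3LYP-D3(BJ)/def2-SVP in the gas phase is 37.0 kcal/mol above the minimum at the reactant end of the path, with C6-H9 at 2.26 Å (bond order 0.01), C9-H9 at 1.09 Å (0.92), C5-C6 at 1.90 Å (0.82).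

Next comes the question of the saddle point. In the calculation, the transition state comes at 72% of the stretch of the path in which the bonds change, and judged by how far the bond changes have come, the transition state is central. For the two bonds to hydrogen, C9-H9 and C6-H9 are about equally far along at the transition state. Set against the carbon-carbon bond, at the transition state, C9-H9 is less advanced than C5-C6. As for the shape of the whole process, along the path the bonds change in one stage.

The climb to this saddle point comes out as an 83.8 kcal/mol barrier in electronic energy above the minimum at the reactant end of the path at B3LYP-D3(BJ)/def2-SVP in the gas phase. A single-point energy on the same geometries gives a 90.8 kcal/mol barrier in electronic energy above the minimum at the reactant end of the path at ωB97M-V/def2-TZVP//B3LYP-D3(BJ)/def2-SVP in the gas phase.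

What remains is the position of H9 between its two carbons just beyond the saddle point, and the bond order left between C5 and C6: at 75% of the stretch of the path in which the bonds change the electronic energy at B3LYP-D3(BJ)/def2-SVP in the gas phase is 81.7 kcal/mol above the minimum at the reactant end of the path, with C6-H9 at 1.27 Å (bond order 0.62), C9-H9 at 1.51 Å (0.32), C5-C6 at 2.58 Å (0.17).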